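The bonds to be made and broken carry their atom labels in the reaction as drawn: `C[S@@:2](=[O:6])[CH2:3][CH2:7]c1ccoc1>>C[S:2][OH:6].c1cc([CH:7]=[CH2:3])co1`. The step drawn here, read from left to right, is a sulfoxide syn elimination. The reactant is a single molecule, a sulfoxide. Its sulfur, S2, carries a methyl group, the oxygen O6 and the methylene carbon C3, and the drawing specifies the configuration at this sulfur. C3 is bonded to a second carbon, C7, which bears two hydrogens, one of them named H7, and a furan ring. That ring has five atoms, four carbons and one oxygen; its point of attachment is a ring carbon separated from the ring oxygen by one other ring carbon. Along the chain of the reactant the named atoms run O6, S2, C3, C7, H7, with O6 and H7 at its two ends. Five bonds change. H7-O6 forms, H7-C7 breaks, C3-S2 breaks, S2-O6 drops to a single bond, and C7-C3 rises to a double bond. The methyl group, the second hydrogen on C7 and the two hydrogens on C3 stay where they are drawn, and no bond of the furan ring changes. The step gives two molecules. One is a sulfenic acid, in which S2 bears the methyl group and O6, and O6 bears the former H7; its sulfur is drawn with no configuration. The other is a vinylfuran, with the new double bond between C7 and C3: C3 ends as a terminal methylene group, and C7 bears one hydrogen and the furan ring. On geometries from B3LYP-D3(BJ)/def2-SVP throughout: electronic energies in the gas phase, with barriers from the reactant at its lowest located minimum. This step's barrier is 24.1 kcal/mol at B3LYP-D3(BJ)/def2-SVP and 35.4 kcal/mol at ωB97M-V/def2-TZVP: it moves by +11.3 kcal/mol. Over 48 steps of the class, computed alike, that change has a median of +12.1 kcal/mol; its middle eight tenths run from +10.3 kcal/mol to +13.9 kcal/mol: this step lies inside that span. A next step of this class computed alike: its barrier at B3LYP-D3(BJ)/def2-SVP plus the class's median, give or take 1.8 kcal/mol, is what to expect at ωB97M-V/def2-TZVP: it held in eight of ten or more of these steps. This step's own sum, 36.2 kcal/mol, misses its barrier at ωB97M-V/def2-TZVP by 0.8 kcal/mol: within the allowance; taken as it is, the barrier at B3LYP-D3(BJ)/def2-SVP misses that at ωB97M-V/def2-TZVP by 11.3 kcal/mol; this step is itself among the 48 steps counted.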